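`CC(C)(C)[SiH2:4][CH2:6]/[CH:8]=[CH:2]/C`

Si4 carries a tert-butyl group and two hydrogens, and its fourth bond goes to the methylene carbon C6. C6 is joined to C8, which has one hydrogen and a double bond to C2. C2 bears a methyl group and a hydrogen.

The step as drawn is `CC(C)(C)[SiH2:4][CH2:6]/[CH:8]=[CH:2]/C>>CC(C)(C)[SiH2:4][C@@H:2](C)[CH:8]=[CH2:6]`.

As drawn, from left to right, this step is a 1,3-silyl shift of an allylsilane.

Which bonds must change? Si4-C2 forms and Si4-C6 breaks. C6-C8 rises to a double bond, and C8-C2 drops to a single bond. The silicon thus leaves the methylene end of the three-carbon chain and arrives at the end with the methyl group, while C6 becomes the terminal carbon of a vinyl group. In the product, C2 holds four different groups: the silyl group, the methyl group, the vinyl group and a hydrogen.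

How high does the saddle point between these two structures stand? An energy needs its terms stated, and here the level is ωB97M-V/def2-TZVP//B3LYP-D3(BJ)/def2-SVP in the gas phase and the energies are given in electronic energy, unless something else is named; a barrier is counted from the reactant at its lowest located minimum. On those terms, the calculation places the saddle point at a 47.0 kcal/mol barrier in electronic energy above the reactant at its lowest located minimum at ωB97M-V/def2-TZVP//B3LYP-D3(BJ)/def2-SVP in the gas phase.

Is that the only number this saddle point can carry? Keep the geometries and change the level of theory. Side by side, the barrier in electronic energy above the reactant at its lowest located minimum in the gas phase, always with the saddle point and the minima on both sides as optimised at B3LYP-D3(BJ)/def2-SVP, comes to 49.7 kcal/mol at B3LYP-D3(BJ)/def2-SVP, 49.6 kcal/mol at B3LYP-D3(BJ)/6-31G(d), 45.6 kcal/mol at M06-2X/def2-TZVP, 48.4 kcal/mol at ωB97X-D/def2-TZVP and 47.0 kcal/mol at ωB97M-V/def2-TZVP.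

How does each of these compare with the level that supplied the geometries? Taking them in turn, set against B3LYP-D3(BJ)/def2-SVP, B3LYP-D3(BJ)/6-31G(d)//B3LYP-D3(BJ)/def2-SVP moves the barrier, counted from the reactant at its lowest located minimum, by 0.1 kcal/mol, which counts as about the same, both in electronic energy in the gas phase. Next, set against B3LYP-D3(BJ)/def2-SVP, M06-2X/def2-TZVP//B3LYP-D3(BJ)/def2-SVP lowers the barrier, counted from the reactant at its lowest located minimum, by 4.0 kcal/mol, both in electronic energy in the gas phase. The third comparison runs the same way: set against B3LYP-D3(BJ)/def2-SVP, ωB97X-D/def2-TZVP//B3LYP-D3(BJ)/def2-SVP lowers the barrier, counted from the reactant at its lowest located minimum, by 1.3 kcal/mol, both in electronic energy in the gas phase.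

What happens to the barrier when a continuum surrounds the molecule? The calculation covers two solvents, each with two continuum models. For the first solvent, going from the gas phase to a conductor-like polarizable continuum model of toluene at B3LYP-D3(BJ)/def2-SVP, in electronic energy, moves the barrier, counted from the reactant at its lowest located minimum, by 0.3 kcal/mol, which counts as about the same, and going from the gas phase to the SMD (solvation model based on density) continuum model of toluene at B3LYP-D3(BJ)/def2-SVP, in electronic energy, moves the barrier, counted from the reactant at its lowest located minimum, by 0.0 kcal/mol, which counts as about the same. For the second, going from the gas phase to a conductor-like polarizable continuum model of acetonitrile at B3LYP-D3(BJ)/def2-SVP, in electronic energy, moves the barrier, counted from the reactant at its lowest located minimum, by 0.6 kcal/mol, which counts as about the same, and going from the gas phase to the SMD (solvation model based on density) continuum model of acetonitrile at B3LYP-D3(BJ)/def2-SVP, in electronic energy, moves the barrier, counted from the reactant at its lowest located minimum, by 0.5 kcal/mol, which counts as about the same.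

Where does the step lead, once the silicon has arrived at C2?

The step has a 3.3 kcal/mol reaction energy in electronic energy between the minima at the two ends of the path at B3LYP-D3(BJ)/def2-SVP in the gas phase.

The path shows a 3.0 kcal/mol reaction energy in electronic energy between the minima at the two ends of the path at ωB97M-V/def2-TZVP//B3LYP-D3(BJ)/def2-SVP in the gas phase.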